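`CC[C:7](C)=[N+:5]=[N-:6].c1cncc(C[C:2]#[CH:1])c1>>CC[C@:7]1(C)[N:5]=[N:6][C:2](Cc2cccnc2)=[CH:1]1`

`CC[C:7](C)=[N+:5]=[N-:6].COC(=O)CC[C:2]#[CH:1]>>CC[C@@:7]1(C)[N:5]=[N:6][C:2](CCC(=O)OC)=[CH:1]1`

One class holds both reactions shown: taken from left to right as drawn, either one is a 1,3-dipolar cycloaddition of a diazo compound to an alkyne.

The single change between the two structures lies in the alkyne: in the 3-pyridyl member a 3-pyridyl group stands on the methylene carbon attached to C2, and in the (methoxycarbonyl)methyl member a (methoxycarbonyl)methyl group stands on that methylene carbon. On the left-hand side of each reaction stand two molecules. One is the diazo compound, common to both members: C7 carries a methyl and an ethyl group and is doubly bonded to N5, which is bonded in turn to the terminal N6; N5 bears a positive and N6 a negative formal charge. The other is a terminal alkyne, with its triple bond between C1, which carries hydrogen, and C2. On the right-hand side stands one molecule, with a ring of five atoms running C7, N5, N6, C2, C1. Two bonds are new there: C7-C1 and N6-C2. C7-N5 drops to a single bond, C1-C2 is a double bond on this side, and the formal charges on N5 and N6 are gone. Every pair of atoms bonded on the left-hand side is still bonded on the right-hand side. On both sides the changed group stands one carbon away from C2: the methylene carbon lies between the group and C2, in the alkyne and in the ring alike.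

Reaction energies are ranked with their signs, the more negative being the lower, and not ranked at 1.0 kcal/mol or less apart; both reaction energies are defined alike: the difference between the separate, relaxed molecules of the two sides, with the left-hand side subtracted; structures are not part of the comparison: reactants and products are the gas-phase ones in both media; the four reaction energies are electronic energies, computed at B3LYP-D3(BJ)/def2-SVP. The reaction energies in the gas phase are -59.3 kcal/mol (the 3-pyridyl member) and -57.9 kcal/mol (the (methoxycarbonyl)methyl member), so that the 3-pyridyl member lies 1.4 kcal/mol lower. In a conductor-like polarizable continuum model of toluene, -59.2 kcal/mol is computed as the reaction energy of the 3-pyridyl member, -57.7 kcal/mol as that of the (methoxycarbonyl)methyl member; the difference comes to 1.5 kcal/mol, and the lower value belongs to the 3-pyridyl member. On paper, the (methoxycarbonyl)methyl member's reaction forwards and the 3-pyridyl member's backwards add up to an exchange, whose energy is the (methoxycarbonyl)methyl member's reaction energy less the 3-pyridyl member's. Putting the conductor-like model of toluene in place of the gas phase shifts the 3-pyridyl member's reaction energy by +0.1 kcal/mol and the (methoxycarbonyl)methyl member's by +0.2 kcal/mol: the difference goes from +1.4 kcal/mol to +1.5 kcal/mol, a change of 0.1 kcal/mol. Within the class (566 counted pairs from 491 reactions), signs aside, the median is 0.5 kcal/mol for a reaction energy's shift and 0.3 kcal/mol for a difference's change, and 0.8 kcal/mol bounds the change in eight pairs out of ten; a lower member is named in the gas phase in 448 pairs; in the conductor-like model of toluene that member stays lower in 416, gives way in none, and the call is too close in 32; this pair is one of the pairs counted for the class. If a pair is a new one of this class, carry the difference in the gas phase over unchanged; eight times out of ten the difference in the conductor-like model of toluene lies within 0.8 kcal/mol of that; the ranking is kept in 416 of 448 ranked pairs; for a single reaction energy the median shift is 0.5 kcal/mol: above a difference's 0.3 kcal/mol, yet under twice that; the 0.8 kcal/mol reflects how the differences scatter, not how accurate the continuum model is. For this pair the rule is off by 0.1 kcal/mol, a miss within the 0.8 kcal/mol that covers eight pairs in ten; the 3-pyridyl member stays the lower member, in the gas phase and in the conductor-like model of toluene.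

How often such an estimate holds was counted on some computed cases of the class; for further cases it may hold less often.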